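`CC(=O)[C:4]#[N+:1][O-:8].C1CC([CH:9]=[CH2:5])C1`

Let me list the bonds. C4-C9 forms. O8-C5 forms. Those are the two new bonds. C4-N1 drops to a double bond as drawn, from triple. C9-C5 drops to a single bond. I write out the whole step to keep the labels straight: `CC(=O)[C:4]#[N+:1][O-:8].C1CC([CH:9]=[CH2:5])C1>>CC(=O)[C:4]1=[N:1][O:8][CH2:5][C@@H:9]1C1CCC1`.

Now the partners. One is `CC(=O)[C:4]#[N+:1][O-:8]`. It carries an acetyl group on C4, and the chain runs from C4 through N1 to O8, with the formal positive charge on N1 and the negative one on O8. The other is `C1CC([CH:9]=[CH2:5])C1`, a vinyl group on a four-membered carbon ring. C9 bears that ring and C5 is the methylene end. In the product C4 is joined to C9 and O8 to C5. At the transition state the reacting atoms form a ring of five atoms: C4, N1, O8, C5, C9.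

What do I want to know? How high is the barrier? And from which starting point is it counted? What does each level give on the same geometries? What do the two solvents do to it?

I need a convention at this point, and it is this: barriers are counted from the separated molecules; unless something else is named they are given in electronic energy, in the gas phase, at ωB97M-V/def2-TZVP//B3LYP-D3(BJ)/def2-SVP.

With that fixed, the calculation gives a barrier of 10.4 kcal/mol in electronic energy above the separated molecules at ωB97M-V/def2-TZVP//B3LYP-D3(BJ)/def2-SVP in the gas phase.

Next, the starting point. Two molecules can meet and form a complex on the way to the saddle point. Taking that complex as the zero, I get a barrier of 15.0 kcal/mol in electronic energy above the complex of the two partners at ωB97M-V/def2-TZVP//B3LYP-D3(BJ)/def2-SVP in the gas phase. How far apart are the two zeros at the level of the geometry itself? There, counted from the complex of the two partners the barrier in electronic energy at B3LYP-D3(BJ)/def2-SVP in the gas phase is 7.3 kcal/mol higher than counted from the separated molecules. The depth of the complex is no sharp number here: in a double-zeta basis close partners borrow each other's basis functions, and that lowers both the complex and the transition state by a few kcal/mol against the separated molecules.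

Now I keep the geometries and vary the level. Side by side, on the geometries optimised at B3LYP-D3(BJ)/def2-SVP, the saddle point's and those of the minima on both sides, the barrier in electronic energy above the separated molecules in the gas phase comes to 5.7 kcal/mol at B3LYP-D3(BJ)/def2-SVP, 10.4 kcal/mol at M06-2X/6-311+G(d,p), 8.4 kcal/mol at PBE0-D3(BJ)/def2-TZVP and 10.4 kcal/mol at ωB97M-V/def2-TZVP. I take the shifts one at a time. For one functional, in electronic energy in the gas phase, the change from B3LYP-D3(BJ)/def2-SVP to M06-2X/6-311+G(d,p)//B3LYP-D3(BJ)/def2-SVP raises the barrier, counted from the separated molecules, by 4.8 kcal/mol. For another, in electronic energy in the gas phase, the change from B3LYP-D3(BJ)/def2-SVP to PBE0-D3(BJ)/def2-TZVP//B3LYP-D3(BJ)/def2-SVP raises the barrier, counted from the separated molecules, by 2.8 kcal/mol.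

The surroundings remain, and I take them one at a time as well. To begin, going from the gas phase to a conductor-like polarizable continuum model of acetonitrile at B3LYP-D3(BJ)/def2-SVP, in electronic energy, raises the barrier, counted from the separated molecules, by 1.3 kcal/mol. Next, going from the gas phase to the SMD (solvation model based on density) continuum model of acetonitrile at B3LYP-D3(BJ)/def2-SVP, in electronic energy, raises the barrier, counted from the separated molecules, by 1.6 kcal/mol. Then going from the gas phase to a conductor-like polarizable continuum model of toluene at B3LYP-D3(BJ)/def2-SVP, in electronic energy, moves the barrier, counted from the separated molecules, by 0.7 kcal/mol, which counts as about the same. Finally, going from the gas phase to the SMD (solvation model based on density) continuum model of toluene at B3LYP-D3(BJ)/def2-SVP, in electronic energy, raises the barrier, counted from the separated molecules, by 1.6 kcal/mol.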